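`[NH2+]=[C-:2][N:3]=[O:1].N[CH:8]=O`

Five atoms, C8, H8, O1, N3 and C2, make up the ring in which the bonds change at the saddle point. The reactants are `[NH2+]=[C-:2][N:3]=[O:1]` and `N[CH:8]=O`. In the first molecule the formally negative carbon C2 stands between an iminium-type nitrogen and N3, and N3 is drawn with a double bond to the terminal oxygen O1. In the second molecule C8 is the carbonyl carbon, and it bears the amino group and the hydrogen H8. The product is `N/[C:2](=[N:3]/[OH:1])[C:8](N)=O`. Reading it against the reactants gives three changes in one step. C8-C2 forms and joins the two molecules. O1-H8 forms and turns the terminal oxygen into a hydroxyl group. C8-H8 breaks. In the drawn structures O1-N3 drops to a single bond, C2-N3 rises to a double bond, and the bond from C2 to the iminium-type nitrogen drops to a single bond. The hydrogen thus travels from C8 to O1 while C8 attaches to C2, and N3 links the two receiving atoms, so the cycle closes over five centres.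

How high is the barrier of this step, and how does the number move when the same stationary points are evaluated with other methods? The convention comes before any value: what follows is electronic energy at B3LYP-D3(BJ)/def2-SVP in the gas phase wherever nothing else is named, with each barrier counted from the separated molecules. For the geometry's own level the calculation gives a barrier of 21.5 kcal/mol in electronic energy above the separated molecules at B3LYP-D3(BJ)/def2-SVP in the gas phase. The other three levels are single points on these optimised structures, taken one functional after another. Keeping the functional and basis set, the calculation gives a barrier of 26.0 kcal/mol in electronic energy above the separated molecules at B3LYP/def2-SVP//B3LYP-D3(BJ)/def2-SVP in the gas phase. Measured against the geometry's own level, going from B3LYP-D3(BJ)/def2-SVP to B3LYP/def2-SVP//B3LYP-D3(BJ)/def2-SVP, in electronic energy in the gas phase, raises the barrier, counted from the separated molecules, by 4.4 kcal/mol. What does the next functional give with its own basis set? The calculation gives a barrier of 28.4 kcal/mol in electronic energy above the separated molecules at M06-2X/def2-TZVP//B3LYP-D3(BJ)/def2-SVP in the gas phase. For this change of level, going from B3LYP-D3(BJ)/def2-SVP to M06-2X/def2-TZVP//B3LYP-D3(BJ)/def2-SVP, in electronic energy in the gas phase, raises the barrier, counted from the separated molecules, by 6.9 kcal/mol. The remaining level shares that basis set, and here the calculation gives a barrier of 24.5 kcal/mol in electronic energy above the separated molecules at ωB97M-V/def2-TZVP//B3LYP-D3(BJ)/def2-SVP in the gas phase. In this case, going from B3LYP-D3(BJ)/def2-SVP to ωB97M-V/def2-TZVP//B3LYP-D3(BJ)/def2-SVP, in electronic energy in the gas phase, raises the barrier, counted from the separated molecules, by 3.0 kcal/mol.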